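`Clc1cc(Cl)c[n:8]c1.CC(C)[C:5](=[O:1])[O:4][OH:3]`

N8-O3 and H3-O1 are the bonds to be made, and O3-H3 and O3-O4 the bonds to be broken, in `Clc1cc(Cl)c[n:8]c1.CC(C)[C:5](=[O:1])[O:4][OH:3]>>Clc1cc(Cl)c[n+:8]([O-:3])c1.CC(C)[C:5]([OH:1])=[O:4]`. The step drawn here, read from left to right, is an oxidation of a pyridine at nitrogen to its N-oxide by a peracid. The pyridine is a six-membered ring of five carbons and one nitrogen, N8, with a chlorine atom on each of the two ring carbons that stand one carbon away from N8. Each ring neighbour of N8 bears a hydrogen, and so does the ring carbon between the two chlorine-bearing carbons. As drawn, N8 has two ring bonds, no hydrogen and no substituent, and its formal charge is zero. The peracid carries an isopropyl group on C5, its carbonyl carbon. C5 has a double bond to O1 and a single bond to O4, and O4 is joined to O3 in the peroxide unit. O3 is the peroxide oxygen that bears H3, and it is the atom that N8 bonds to; its bonds to O4 and H3 are both lost. The former H3 is then bonded to O1, the carbonyl oxygen of the peracid. C5-O1 drops to a single bond, and O4-C5 rises to a double bond. New in the first product is N8-O3: N8 now bears a positive formal charge, and O3, bonded to N8 alone, a negative formal charge. The second product is a carboxylic acid, in which O1 bears the former H3 and O4 is the carbonyl oxygen. In the steps of this class two molecules meet at the saddle point; either barrier is a height above the separated molecules; energies, harmonic frequencies and geometries are from B3LYP-D3(BJ)/def2-SVP, each gas ideal, 1 atm, 298.15 K. To reach a free energy of activation the electronic barrier is corrected for zero-point energy, for thermal enthalpy and, through minus the temperature times its change, for entropy. In electronic energy the barrier is 15.8 kcal/mol, in free energy 25.7 kcal/mol: this step's correction comes to +9.9 kcal/mol. Two molecules become one unit at the saddle point, so free motion turns into vibration: the entropy term alone comes to +10.2 kcal/mol. Four in five of 58 counted steps of the class show a correction from +9.7 kcal/mol to +12.4 kcal/mol, median +10.2 kcal/mol; this step's correction lies inside that range. With 10.2 kcal/mol added, the electronic barrier met the barrier in free energy within 2.2 kcal/mol in at least four of five counted steps; the same serves for a further step of the class. On this step the rule predicts 26.0 kcal/mol, the calculation finds 25.7 kcal/mol, 0.3 kcal/mol away, inside the margin.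

How often such an estimate holds was counted on some computed cases of the class; for further cases it may hold less often.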